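I start with the drawing and ask what sits on each reacting atom: `CS[C:5](=[S:1])[O:4][CH2:8][CH2:7]c1ccoc1>>CS[C:5]([SH:1])=[O:4].c1cc([CH:7]=[CH2:8])co1`. C5 carries a methylthio group, a double bond to S1 and a single bond to O4. O4 is bonded to C8, a methylene carbon. C8 is joined to C7. C7 carries H7 and a furan ring. The chain S1, C5, O4, C8, C7, H7 links S1 to H7.

The step drawn here, read from left to right, is a Chugaev elimination.

I commit to the bookkeeping. H7-S1 forms. H7-C7 breaks. C8-O4 breaks. C7-C8 rises to a double bond. O4-C5 rises to a double bond. C5-S1 drops to a single bond. The reacting atoms form a ring of six atoms at the transition state.

What should happen, going by the structures alone? The forecaster reasoned that S1 would act as an internal base and take H7 from C7. It thought the thione sulfur would be a soft, fairly weak base. The forecaster concluded that H7-S1 would run ahead of C8-O4, on the mistaken premise that negative charge on the sulfur-bearing fragment should build up before the oxygen leaves; taking the proton first would in fact make that fragment more positive. The forecaster expected a single stage through one transition state, with no intermediate. It thought the transition state should lie near the middle of the path. The forecaster expected the furan ring on C7 to conjugate with the forming double bond and to lower the barrier somewhat. It guessed a barrier at the low end of its range.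

Now I go to the path. Barriers are counted from the minimum at the reactant end of the path; unless something else is named they are given in electronic energy, in the gas phase, at B3LYP-D3(BJ)/def2-SVP. Bond orders are Wiberg bond orders in the IAO basis and charges are IAO charges.

I fix my eye on H7-S1, H7-C7 and C8-O4, the three bonds that form or break. 1% into the stretch of the path in which the bonds change, the electronic energy at B3LYP-D3(BJ)/def2-SVP in the gas phase stands at 17.3 kcal/mol above the minimum at the reactant end of the path; H7-S1 is 2.24 Å long (bond order 0.05), H7-C7 is 1.10 Å long (0.88), C8-O4 is 1.52 Å long (0.85).

How many stages does the path run in? The blind forecast that the path would run in one stage holds: the path runs in one stage.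

Where does the transition state lie? The transition state lies at 57% of the stretch of the path in which the bonds change.

At that point I read H7-S1, H7-C7 and C8-O4 again. 57% into the stretch of the path in which the bonds change, the electronic energy at B3LYP-D3(BJ)/def2-SVP in the gas phase stands at 38.9 kcal/mol above the minimum at the reactant end of the path; H7-S1 is 1.78 Å long (bond order 0.35), H7-C7 is 1.27 Å long (0.54), C8-O4 is 2.03 Å long (0.34).

As for position, the blind forecast that the transition state would be central holds: the three forming and breaking bonds have made 47% of their change in bond order at the transition state, on average: by that measure (under 40% early, over 60% late) it is central; where it lies on the way, in per cent of the stretch, is another measure.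

How high is the barrier? The calculation finds a barrier of 44.4 kcal/mol in electronic energy above the minimum at the reactant end of the path at ωB97M-V/def2-TZVP//B3LYP-D3(BJ)/def2-SVP in the gas phase. Beside it stands a barrier of 38.9 kcal/mol in electronic energy above the minimum at the reactant end of the path at B3LYP-D3(BJ)/def2-SVP in the gas phase. The blind forecast of 32.0 kcal/mol for the barrier in electronic energy above the minimum at the reactant end of the path at B3LYP-D3(BJ)/def2-SVP in the gas phase came out 6.9 kcal/mol too low.

Do H7-S1 and C8-O4 change together or one after the other? The blind forecast that H7-S1 would change before C8-O4 along the path has the numbers leaning against it: they put C8-O4 ahead, though not by enough on every measure for a firm call.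

I note the mark of each bond. H7-S1 is half changed at 62% of the stretch of the path in which the bonds change, H7-C7 is half changed at 60% of that stretch, and C8-O4 is half changed at 50% of that stretch.

The point at 57% of the stretch of the path in which the bonds change is not the path's end: its energy stands 33.9 kcal/mol above the minimum at the product end of the path. The step carries a reaction energy of 5.0 kcal/mol in electronic energy between the minima at the two ends of the path at B3LYP-D3(BJ)/def2-SVP in the gas phase.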